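Two bonds have to be made in `CC(C)(C)/[CH:9]=[N+:3](/C)[O-:8].N#CC[C:1]#[CH:7]>>CC(C)(C)[C@@H:9]1[N:3](C)[O:8][C:1](CC#N)=[CH:7]1`: C9-C7 and O8-C1. I see nothing that has to break outright. C9-N3 drops to a single bond. C7-C1 is drawn triple on the left and double on the right.

The step drawn here, read from left to right, is a 1,3-dipolar cycloaddition of a nitrone to an alkyne.

I take the partners one at a time. The first is `CC(C)(C)/[CH:9]=[N+:3](/C)[O-:8]`. C9 carries one hydrogen and the tert-butyl group, and it is double-bonded to N3. N3 carries a methyl group and O8. The formal plus charge sits on N3, the formal minus charge on O8. The second partner is `N#CC[C:1]#[CH:7]`. C7 is the terminal carbon and carries the hydrogen. C1 carries a methylene group, and that methylene carries the cyano group.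

Now the right side, `CC(C)(C)[C@@H:9]1[N:3](C)[O:8][C:1](CC#N)=[CH:7]1`. C9 is bonded to C7, and O8 is bonded to C1. I walk round the ring: C9, N3, O8, C1, C7, and back to C9. That makes five atoms. N3 and O8 carry no formal charge there. N3 still has its methyl group, and the tert-butyl group stays on C9. I check C9: one hydrogen on each side of the arrow. The cyano group and its methylene stand outside the ring, on C1. C7 keeps its hydrogen.

That is the atom map, and I commit to it. The rest cannot be read off a drawing, so I turn to the calculation.

Unless something else is named, barriers are counted from the complex of the two partners and given in electronic energy, in the gas phase, at B3LYP-D3(BJ)/def2-SVP. By bond order is meant the Wiberg bond order in the IAO basis, by charge the IAO charge.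

Along the path I watch C9-C7 and O8-C1, the two bonds that must form: 25% into the stretch of the path in which the bonds change, the electronic energy at B3LYP-D3(BJ)/def2-SVP in the gas phase stands at 16.0 kcal/mol above the complex of the two partners; C9-C7 is 2.42 Å long (bond order 0.16), O8-C1 is 2.31 Å long (0.14).

Where does the transition state lie? The transition state lies at 40% of the stretch of the path in which the bonds change.

How high does it stand? The climb comes out as an 18.0 kcal/mol barrier at B3LYP-D3(BJ)/def2-SVP in the gas phase, in electronic energy, above the complex of the two partners. Beside it stands a 20.0 kcal/mol barrier at ωB97M-V/def2-TZVP//B3LYP-D3(BJ)/def2-SVP in the gas phase, in electronic energy, above the complex of the two partners.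

How far have the two forming bonds come at the transition state? At the transition state the two forming bonds stand, on average, at 29% of their change in bond order; under 40% counts as early and over 60% as late, so it is early; the per cent of the stretch measures something else, the place on the way.

The path has a single stage.

Then I return to C9-C7 and O8-C1: 51% into the stretch of the path in which the bonds change, the electronic energy at B3LYP-D3(BJ)/def2-SVP in the gas phase stands at 16.3 kcal/mol above the complex of the two partners; C9-C7 is 2.09 Å long (bond order 0.48), O8-C1 is 2.05 Å long (0.40).

The path goes on beyond the point at 51% of that stretch: the energy there is still 61.0 kcal/mol above the minimum at the product end of the path. The calculation gives a -44.7 kcal/mol reaction energy at B3LYP-D3(BJ)/def2-SVP in the gas phase, in electronic energy, between the minima at the two ends of the path.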